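What barrier does the step `CO[c:9]1[cH:7][cH:1]o[cH:4]1.Clc1cccc(C[CH:3]=[O:8])c1>>CO[C:9]1=[CH:7][C@@H:1]2O[C@H:4]1[C@H:3](Cc1cccc(Cl)c1)[O:8]2` have, and what does its transition state look like?

The forecaster pictured the five-membered ring as the four-atom component and the carbonyl group as the two-atom component. As drawn, from left to right, this step is a hetero-Diels-Alder reaction of a diene with a heterodienophile. Partner A is `CO[c:9]1[cH:7][cH:1]o[cH:4]1`, which bears C1, C4, C7 and C9, and partner B is `[O:8]=[CH:3]Cc1cccc(Cl)c1`, which bears C3 and O8.

In partner A, C9 bears the methoxy group and is bonded to C4 and C7, C7 is bonded to C1, and the ring oxygen links C1 and C4. In partner B, C3 is the carbonyl carbon, O8 is its oxygen, and C3 carries the chlorobenzyl group. C4-C3 and C1-O8 form, so C3 and O8 become a new bridge between C4 and C1. C9-C7 rises to a double bond, C4-C9 and C7-C1 drop to single bonds, and C3-O8 drops to a single bond.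

The forecaster reasoned that the ring of partner A would lose its special stabilization on the way to a bridged acetal. It expected the absence of any acid on the carbonyl to add to the barrier as well. The forecaster argued that the methoxy group on C9 would act as a donor and make C4 the most electron-rich carbon of the diene. C3 should be the electrophilic end of the aldehyde, and O8 should be its nucleophilic end. C4 should therefore attack C3. The bond C4-C3 should be the further formed of the two at the transition state, while C1-O8 should still be long. The forecaster concluded that the transition state should stand midway between the two ends.

Now the calculation. The level is ωB97M-V/def2-TZVP//B3LYP-D3(BJ)/def2-SVP in the gas phase, the energies are given in electronic energy and a barrier is counted from the separated molecules, unless something else is named. Which pair of frontier orbitals lies closer? The gap from the HOMO of partner A to the LUMO of partner B at B3LYP-D3(BJ)/def2-SVP, 4.5 eV, is smaller than the gap from the HOMO of partner B to the LUMO of partner A at B3LYP-D3(BJ)/def2-SVP, 7.2 eV.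

And the barrier itself? The barrier in electronic energy above the separated molecules in the gas phase, always with the saddle point and the minima on both sides as optimised at B3LYP-D3(BJ)/def2-SVP, comes to 15.0 kcal/mol at B3LYP-D3(BJ)/def2-SVP, 22.5 kcal/mol at B3LYP/6-31G(d), 19.2 kcal/mol at B3LYP-D3(BJ)/def2-TZVP, 19.8 kcal/mol at ωB97X-D/def2-TZVP and 17.6 kcal/mol at ωB97M-V/def2-TZVP. The blind forecast of 29.0 kcal/mol for the barrier in electronic energy above the separated molecules at ωB97M-V/def2-TZVP//B3LYP-D3(BJ)/def2-SVP in the gas phase proved 11.4 kcal/mol too high.

The saddle point belongs to the endo arrangement, and its reacting atoms form a ring of six atoms. The optimised structure has a single imaginary frequency of 458i cm-1, and the path has a single stage. For the new carbon-carbon bond, the geometry gives C4-C3 measuring 1.85 Å at the transition state. The forecast of 2.10 Å for C4-C3 proved 0.25 Å too long. At the oxygen end, the same structure has C1-O8 measuring 2.07 Å. The forecast of 2.45 Å for C1-O8 proved 0.38 Å too long. For reference, the finished framework has C4-C3 measuring 1.57 Å at the product end of the path and C1-O8 measuring 1.45 Å.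

The charges are IAO charges and the bond orders are of Wiberg's kind, in the IAO basis, at B3LYP-D3(BJ)/def2-SVP. With that, how far has each bond come at the saddle point? The old ring shows a C9-C7 bond order of 1.48 at the transition state, a C4-C9 bond order of 1.14 and a C7-C1 bond order of 1.28. The carbonyl group has a C3-O8 bond order of 1.35. The new bonds reach a C4-C3 bond order of 0.61 and a C1-O8 bond order of 0.33. C4-C3 stands at 64% of its change in bond order, and C1-O8 stands at 36% of its change in bond order. On average the two forming bonds stand at 50% of their change in bond order. The blind forecast that the transition state would be central holds: this is a central transition state.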